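Bonds to make in `C[C:4]1=[CH:6]C[CH:1]=[CH:7]1.CC(=O)OC[CH:3]=[O:2]>>CC(=O)OC[C@H:3]1[C@H:6]2C[C@H:1]([CH:7]=[C:4]2C)[O:2]1` are C6-C3 and C1-O2, and nothing has to break outright. Reading the drawing the way I read any scheme, the aldehyde carbon C3 ties on to C6 at one end of the diene, and the aldehyde oxygen O2 ties on to C1 at the other end. In the diene `C[C:4]1=[CH:6]C[CH:1]=[CH:7]1`, C6 and C1 are linked through the ring methylene, and the methyl group stands on C4. The drawn bonds around them reorganise: C3-O2 drops to a single bond, C6-C4 drops to a single bond, C7-C1 drops to a single bond and C4-C7 rises to a double bond.

Now the one change. The diene stays, and the aldehyde `CC(=O)OC[CH:3]=[O:2]`, with its acetoxymethyl group on C3, is swapped for `CCC[CH:3]=[O:2]`, with a propyl group on C3. The group sits directly on a reacting atom: C3 is where the new bond C6-C3 forms. The new bond C1-O2 forms at O2, next to C3. What does the swap do to the height of the barrier? Does it alter how the two new bonds share the work? And where does the step end up?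

Unless something else is named, barriers are counted from the separated molecules and given in electronic energy, in the gas phase, at ωB97M-V/def2-TZVP//B3LYP-D3(BJ)/def2-SVP. Take the barrier: going from the acetoxymethyl member to the propyl member raises the barrier in electronic energy above the separated molecules at ωB97M-V/def2-TZVP//B3LYP-D3(BJ)/def2-SVP in the gas phase by 3.1 kcal/mol, from 18.1 kcal/mol to 21.2 kcal/mol.

Next, the two transition states, one member at a time. The acetoxymethyl member's transition state is exo, and so is the propyl member's; in each, the reacting atoms form a ring of six atoms. The bond I look at now is C6-C3, at the atom that carries the group, and I set it beside C1-O2. How far has each come? Bond orders are Wiberg bond orders in the IAO basis, at B3LYP-D3(BJ)/def2-SVP. With the acetoxymethyl group on C3, C6-C3 is further along than C1-O2 at the transition state of the acetoxymethyl member. With the propyl group on C3, C6-C3 is further along than C1-O2 at the transition state of the propyl member.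

Now the two members side by side, for the lengths of the new bonds and for how evenly they form. Here the two members are about the same in the C6-C3 distance, the C1-O2 distance, the mean share of their change in bond order that the two forming bonds have made and the synchronicity, all at the transition state. As for the place of the saddle point along the path, the transition state is central in both members.

Then the end of the step, the two products `CC(=O)OC[C@@H]1O[C@H]2C=C(C)[C@@H]1C2` and `CCC[C@H]1O[C@@H]2C=C(C)[C@H]1C2`. For these, the reaction energy in electronic energy between the separate, relaxed molecules of the two sides at ωB97M-V/def2-TZVP//B3LYP-D3(BJ)/def2-SVP in the gas phase for the acetoxymethyl member, -14.4 kcal/mol, is lower than that for the propyl member, -11.7 kcal/mol.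

One last look at the barriers, read straight from the calculation that supplied the geometries: the barrier in electronic energy above the separated molecules at B3LYP-D3(BJ)/def2-SVP in the gas phase for the propyl member, 18.2 kcal/mol, is higher than that for the acetoxymethyl member, 14.2 kcal/mol.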